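What barrier does the calculation give for the step `C[C:3]#[N+:5][CH-:6]/[CH:10]=[C:9](/c1ccc(F)cc1)[CH3:4]>>C/[CH:3]=[N:5]/[CH:6]=[CH:10]\[C:9](c1ccc(F)cc1)=[CH2:4]`, and where does that barrier stand among the steps of its class? C3 carries a methyl group and a triple bond to N5, which bears the formal positive charge. The neighbour of N5 is C6, which bears the formal negative charge and one hydrogen and is joined to C10. C10 carries one hydrogen and a double bond to C9. C9 bears a para-fluorophenyl group and the methyl carbon C4, and C4 holds H4 and two further hydrogens. The step drawn here, read from left to right, is a [1,6] shift of hydrogen from a methyl group, cis to the dipole on the far carbon of the vinyl group, to the nitrile carbon of a C-vinyl nitrile ylide, giving a 2-azatriene. The H4-C4 bond breaks and the H4-C3 bond forms in the same step. Along the chain from C4 to C6, C4-C9 rises to a double bond, C9-C10 drops to a single bond, and C10-C6 rises to a double bond. The product `[CH2:4]=[C:9](/[CH:10]=[CH:6]\[N:5]=[CH:3]\C)c1ccc(F)cc1` carries no formal charges: C3 now bears the former H4 beside its methyl group and has a double bond to N5, and C4 is a methylene end. Both barriers are electronic energies in the gas phase, counted from the reactant at its lowest located minimum, on geometries from B3LYP-D3(BJ)/def2-SVP. At B3LYP-D3(BJ)/def2-SVP this step's barrier is 12.3 kcal/mol, at ωB97M-V/def2-TZVP 13.7 kcal/mol: a move by +1.4 kcal/mol. In its class 166 steps are computed alike, median move +2.8 kcal/mol; between +2.0 kcal/mol and +3.6 kcal/mol fall eight of ten moves: this step lies under the lower end of that span. Take what B3LYP-D3(BJ)/def2-SVP gives for the barrier of a next step computed alike, add the class's median, and the result estimates the ωB97M-V/def2-TZVP barrier within an allowance of 0.8 kcal/mol: eight of ten or more of the counted steps lay inside. This step's own barriers, 12.3 kcal/mol at B3LYP-D3(BJ)/def2-SVP and 13.7 kcal/mol at ωB97M-V/def2-TZVP, differ by 1.4 kcal/mol; counting the median in, the sum is 15.1 kcal/mol, the distance 1.4 kcal/mol: outside the allowance. This step belongs to the 166 steps counted.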